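The ring of atoms in which the bonds change belongs to the saddle point of this rearrangement, drawn here with its labels: `C=[C:4]1C[C:1](C)=[C:7](O)[NH:6]1>>[H]/[N:6]=[C:7](\O)[C@:1]1(C)C[C:4]1=C`. The bonds that change in this step: a carbon-carbon bond forms, a carbon-nitrogen bond breaks, a carbon-nitrogen single bond becomes a double bond and a carbon-carbon double bond becomes a single bond; the members of its class, steps that start from one molecule, drawn from two public data sets and recomputed here, share this pattern. Of a structure only the changing bonds, and which of them have an atom in common, decide on membership; 10 non-hydrogen atoms is the largest member's size. The reactant is a five-membered ring of N6, C4, a methylene carbon, C1 and C7. C4 carries an exocyclic methylene group through a double bond and is joined to the ring methylene carbon and to N6. C1 bears a methyl group and stands in a ring double bond to C7. C7 bears a hydroxyl group and is bonded to N6, which carries one hydrogen. At the saddle point the reacting atoms C1, C4, N6 and C7 make up a ring of four atoms. Across this ring, C4-C1 forms and N6-C4 breaks. N6-C7 rises to a double bond, and C7-C1 drops to a single bond. The product contains a new three-membered ring of C1, C4 and the methylene carbon. C4 now has its ring bond to C1 in place of its bond to N6. C1 is a quaternary ring carbon bearing the methyl group and C7 outside the ring. N6 is bonded only to C7 and its hydrogen. B3LYP-D3(BJ)/def2-SVP, gas phase, for energies, geometries and harmonic frequencies alike; in this class one molecule passes through the saddle point, and both barriers count from the minimum at the reactant end of the path. To the electronic barrier is added the change in zero-point energy, the energy that a molecule's vibrations keep even at absolute zero. In electronic energy the barrier is 77.2 kcal/mol, with zero-point energy 74.2 kcal/mol: this step's correction comes to -3.0 kcal/mol. Four in five of 194 counted steps of the class show a correction from -3.1 kcal/mol to -1.6 kcal/mol, median -2.3 kcal/mol; this step's correction lies inside that range. With only the electronic barrier of a further step in hand: take off 2.3 kcal/mol, keep 0.8 kcal/mol as margin; at least four of five counted steps lay inside. For this step the median correction gives 74.9 kcal/mol, the computed barrier 74.2 kcal/mol: a gap of 0.7 kcal/mol, inside the margin.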